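Which bonds have to be made and broken, and between which labelled atoms, in this reaction: `C[n:2]1[n:9][n:8][c:7](-c2ccc(Cc3ccccc3)o2)[n:1]1>>C[N-:2][N+:1]#[C:7]c1ccc(Cc2ccccc2)o1.[N:9]#[N:8]`?

As drawn, from left to right, this step is a loss of dinitrogen from a 2-substituted tetrazole to a nitrile imine.

Two bonds break, C7-N8 and N2-N9. Each bond between ring atoms on the right joins atoms that are already neighbours on the left, and you can check that pair by pair. What is the molecule on the left, then? It is a five-membered ring of four nitrogens and one carbon. Follow it with me: N2, N9, N8, C7, N1, and round to N2. All of its atoms are drawn neutral. Where are the substituents? N2 carries a methyl group. C7 carries a furan ring, attached through a carbon next to the furan oxygen. The other carbon next to that oxygen bears a benzyl group, a methylene that links the furan to a phenyl ring.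

What do you find on the right? Two separate molecules. The first holds N2, N1 and C7 as an open chain, with the methyl group on N2 and the furan on C7. Look at its formal charges: N2 is drawn with a negative charge and N1 with a positive charge. Between N1 and C7 you see a triple bond. The second molecule is dinitrogen, N8 and N9 joined by a triple bond.

Each reaction energy is taken between the separate, relaxed molecules of the two sides; the geometries come from B3LYP-D3(BJ)/def2-SVP and stay the same at both levels; the comparison is of electronic energies in the gas phase.

From M06-2X/def2-TZVP to ωB97M-V/def2-TZVP this step's reaction energy goes from 21.7 kcal/mol to 24.7 kcal/mol: a shift of +3.0 kcal/mol.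

For this class (274 counted steps), the median shift is +3.6 kcal/mol and eight of ten fall between +3.0 kcal/mol and +5.4 kcal/mol; among those counted, this step lies at the lower end of that span.

For a further step of this class, add 3.6 kcal/mol to its reaction energy at M06-2X/def2-TZVP to estimate the one at ωB97M-V/def2-TZVP, allowing 1.8 kcal/mol, that span's farthest reach from its median; what the margin covers is the shift's spread among the counted steps, not the error of either level.

This step by the rule: 21.7 kcal/mol plus 3.6 kcal/mol comes to 25.3 kcal/mol; at ωB97M-V/def2-TZVP the calculation gives 24.7 kcal/mol, 0.6 kcal/mol away, inside the margin.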